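The 4-bromophenyl member: `[CH2:6]=[O+:9][O-:4].Brc1ccc([CH:7]=[CH2:5])cc1>>Brc1ccc([C@H:7]2[O:4][O:9][CH2:6][CH2:5]2)cc1`. The dimethylcarbamoyl member: `[CH2:6]=[O+:9][O-:4].CN(C)C(=O)[CH:7]=[CH2:5]>>CN(C)C(=O)[C@H:7]1[O:4][O:9][CH2:6][CH2:5]1`. The pair shown is made of two reactions of a single class: from left to right as drawn, a 1,3-dipolar cycloaddition of a carbonyl oxide to an alkene each time.

Both reactions have the same carbonyl oxide on the left-hand side: the methylene carbon C6 is double-bonded to the central atom O9, which carries a formal positive charge, and O9 is bonded to the terminal atom O4, which carries a formal negative charge. Beside it stands a terminal alkene, in which the methylene carbon C5 is double-bonded to C7. The right-hand side is in each case a single neutral molecule with a five-membered ring of C7, O4, O9, C6 and C5. Two bonds form, C6-C5 and O4-C7. C6-O9 drops to a single bond, and C5-C7 drops to a single bond; the two formal charges are gone. The one group that is changed is the substituent on C7, a 4-bromophenyl ring in the 4-bromophenyl member and a dimethylcarbamoyl group in the dimethylcarbamoyl member. On both sides of each reaction this group stands directly on C7, an atom whose bonds change. In the 4-bromophenyl member the bromine lies further off, on the ring carbon opposite the one bonded to C7. In the dimethylcarbamoyl member the carbonyl carbon is bonded to C7, and the nitrogen with its two methyl groups lies further off.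

One definition serves both members: right-hand side less left-hand side, taken between the separate, relaxed molecules of the two sides; reactants and products keep their gas-phase structures, and the solvent model is applied to these in a single-point calculation; the level B3LYP-D3(BJ)/def2-SVP and electronic energy are common to the four reaction energies; which member has the lower, that is the more negative, reaction energy is said only for differences above 1.0 kcal/mol. The 4-bromophenyl member has a reaction energy of -65.7 kcal/mol in the gas phase, the dimethylcarbamoyl member one of -68.8 kcal/mol; the two differ by 3.1 kcal/mol, with the dimethylcarbamoyl member the lower. In a conductor-like polarizable continuum model of toluene the reaction energy of the 4-bromophenyl member is -63.4 kcal/mol and that of the dimethylcarbamoyl member -65.7 kcal/mol: a difference of 2.3 kcal/mol, and the dimethylcarbamoyl member lies lower. On paper, the dimethylcarbamoyl member's reaction forwards and the 4-bromophenyl member's backwards add up to an exchange, whose energy is the dimethylcarbamoyl member's reaction energy less the 4-bromophenyl member's. From the gas phase to the conductor-like model of toluene, +2.3 kcal/mol is the shift of the 4-bromophenyl member's reaction energy and +3.1 kcal/mol that of the dimethylcarbamoyl member's; that takes the difference from -3.1 kcal/mol to -2.3 kcal/mol: a change of 0.8 kcal/mol. The count for this class covers 196 pairs built from 175 reactions: a pair's difference changes by a median of 0.3 kcal/mol, against 2.3 kcal/mol for a reaction energy alone, both as sizes; in eight pairs out of ten the change is 0.6 kcal/mol or less; ranking is possible in the gas phase for 136 pairs: in the conductor-like model of toluene the ranking comes out the same in 130, opposite in none, too close to call in 6; that count includes this pair. Given a further pair from this class, the difference in the gas phase is kept as the estimate in the conductor-like model of toluene, with 0.6 kcal/mol either way covering eight cases out of ten; the ranking is kept in 130 of 136 ranked pairs; for a single reaction energy the median shift is 2.3 kcal/mol, two times the difference's 0.3 kcal/mol or more; whether the continuum model is right in itself, these counts do not say. Carried over unchanged, this pair's difference would be off by 0.8 kcal/mol, outside the 0.6 kcal/mol allowed; in the gas phase as in the conductor-like model of toluene, the lower reaction energy belongs to the dimethylcarbamoyl member.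

How often such an estimate holds was counted on some computed cases of the class; for further cases it may hold less often.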